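Student: Which bonds change when this four-membered ring comes apart, and what are the products?

Tutor: Read the groups off the drawing: in `C=[C:9]1[NH:8][C:4](=O)[C@@H:5]1C>>C=[C:9]=[CH:5]C.O=[C:4]=[NH:8]` a methylene group sits on C9, a methyl group and one hydrogen on C5, a carbonyl oxygen on C4 and one hydrogen on N8. What changes in this step is this: a carbon-carbon bond breaks, a carbon-nitrogen bond breaks, a carbon-carbon single bond becomes a double bond and a carbon-nitrogen single bond becomes a double bond; the class of this step holds steps that start from one molecule, taken from two public data sets and computed anew, that share one pattern of such changes with it. Of a structure only the changing bonds, and which of them have an atom in common, decide on membership; 9 non-hydrogen atoms is the largest member's size.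

The reactant `C=[C:9]1[NH:8][C:4](=O)[C@@H:5]1C` is a four-membered lactam whose ring runs through C9, N8, C4 and C5, with N8-C4 as its amide link and C5 as its drawn stereocentre. Two ring bonds break, C5-C4 and N8-C9, and they share no atom. C5-C9 rises to a double bond, and N8-C4 rises to a double bond. At the saddle point the reacting atoms C4, C5, C9 and N8 form a ring of four atoms. The products are two molecules. In the allene `C=[C:9]=[CH:5]C`, C9 now bears double bonds to its methylene carbon and to C5. In isocyanic acid `[NH:8]=[C:4]=O`, C4 now bears double bonds to its oxygen and to N8.

Both barriers count from the minimum at the reactant end of the path, at B3LYP-D3(BJ)/def2-SVP in the gas phase, with geometries and harmonic frequencies of that level; in this class one molecule passes through the saddle point. A barrier with zero-point energy is the electronic barrier plus the change in the energy that vibrations retain at absolute zero. This step's barrier goes from 64.6 kcal/mol in electronic energy to 61.1 kcal/mol with zero-point energy: by -3.5 kcal/mol. -3.1 kcal/mol is the median correction over 77 of the class's steps, and -3.9 kcal/mol to -1.9 kcal/mol holds four in five of them; the step told here lies inside that range. On a further step of the class take 3.1 kcal/mol off the electronic barrier and keep a margin of 1.2 kcal/mol: that held in at least four of five counted steps. On this step the rule predicts 61.5 kcal/mol, the calculation finds 61.1 kcal/mol, 0.4 kcal/mol away, inside the margin.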